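`Cn1ccc(-c2ccc[c:4]([Br:1])c2)c1.[Cu:2]<-1([N:3]2CCCC2=O)<-[n]2ccccc2-c2cccc[n]21`

Where does the aryl bromide sit, and what does it cost to bring it onto copper? Take the organic partner first, a benzene ring with Br1 on C4 and a methylpyrrolyl group meta to C4, drawn here with its copper complex: `Cn1ccc(-c2ccc[c:4]([Br:1])c2)c1.[Cu:2]<-1([N:3]2CCCC2=O)<-[n]2ccccc2-c2cccc[n]21>>[Cu:2]<-1([c:4]2cc(-c3ccn(c3)C)ccc2)(<-[n]2ccccc2-c2[n]1cccc2)([N:3]1CCCC1=O)[Br:1]`. At the start the aryl halide lies beside the complex and is not bound to Cu2, so the barrier holds its whole approach. The two drawn molecules make up one complex at the start. Now read what sits on the metal. The ligands of Cu2 at the start include bipyridine and a deprotonated pyrrolidinone. Bipyridine holds Cu2 through both ring nitrogens, and N3 lies in the lactam ring, bonded to Cu2 and to the carbonyl carbon. What happens here is the cleavage of an aryl-halogen bond at a neutral copper complex, an oxidative addition. By the drawing, Cu2-C4 and Cu2-Br1 form while C4-Br1 breaks. In the final form Cu2 holds C4, Br1, N3 and both bipyridine nitrogens. Both geometries and energies stem from OrbMol v2, which is a neural network potential. All three points were computed with paired spins, as a singlet.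

The forecaster had the structures, the type of step, the method and a remark on the start, but no number. The forecaster began with the metal, a monovalent centre rich in electrons, and reasoned that the anionic amidate nitrogen N3, a strong donor, lifted the filled metal orbitals and helped them push electrons into the antibonding orbital of C4-Br1. Against that it weighed the charge spread onto the carbonyl and the reluctance of copper to reach the trivalent state, and it looked for a substantial barrier. It gave the meta methylpyrrolyl group little weight, as a mild electronic influence lying away from C4, and it judged bromide easier to lose than chloride but still demanding. It took the start for a stabilised encounter complex, with nothing around it to support the charge building up as bromide departed. The product it pictured as a crowded trivalent copper species whose new bonds to C4 and Br1 only partly repaid the broken C4-Br1 bond, which made the step clearly uphill. From that uphill course it placed the top of the barrier late, with Cu2-C4 almost formed and C4-Br1 well stretched.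

Now the calculation. OrbMol v2 was fitted to ωB97M-V/def2-TZVPD, and a small network taught at this level on similar steps corrected its electronic energies. Zero-point energy is left out of the electronic energies. Counting starts at the starting form, with gas-phase electronic energy. Here is your answer on the cost: this step carries an activation barrier of 29.3 kcal/mol. The start is one located arrangement of the partners, in one conformer, which need not be the lowest. On the barrier the forecaster gave 30.0 kcal/mol, which is 0.7 kcal/mol too high. The second minimum sits 24.8 kcal/mol above the first, and the final form faces an activation barrier of 4.5 kcal/mol for the way back. For the end minus the start the forecast stood at 13.0 kcal/mol, 11.8 kcal/mol too low.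

Next, follow the atoms. C4-Br1 runs from 1.90 Å through 2.30 Å at the top of the barrier to 2.94 Å. For C4-Br1 at the saddle the forecast stood at 2.22 Å, 0.08 Å too short. Cu2-C4 is 2.02 Å at the top of the barrier and 1.90 Å in the final form. The forecast of 2.00 Å for Cu2-C4 at the transition state proved 0.02 Å too short. At the top of the barrier Cu2-Br1 is 2.35 Å, in the final form 2.31 Å. At the top of the barrier Cu2-N3 is 1.96 Å, in the final form 1.88 Å. The angle C4-Cu2-Br1 is 63° at the top of the barrier and 88° in the final form, and the angle N3-Cu2-C4 is 93° at the top of the barrier and 84° in the final form. One nitrogen of the chelating ligand is held only loosely by copper once this step has ended.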